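The bonds at stake in `Clc1ccc(/[N:7]=[CH:5]/[CH:4]=[CH:1]\[CH3:6])cc1>>Clc1ccc([NH:7]/[CH:5]=[CH:4]\[CH:1]=[CH2:6])cc1` are H6-N7, which forms, and H6-C6, which breaks. What has to happen along the rest of the chain for that transfer to leave a sound structure? Read from the drawing, C6-C1 rises to a double bond, C4-C5 rises to a double bond, C1-C4 drops to a single bond and C5-N7 drops to a single bond. The step drawn here, read from left to right, is a [1,5] sigmatropic shift of hydrogen from a methyl group, cis to the imine carbon and facing the lone pair of nitrogen, to the nitrogen of a 1-azadiene, giving a dienamine.

Nothing in the drawing tells what this costs, and a sceptic wants to know where any energy comes from before accepting it. The saddle point and the minima on both sides were optimised at B3LYP-D3(BJ)/def2-SVP in the gas phase, and every other level met below is a single point on those geometries. Three things are open. How high is the barrier? What is the reaction energy? How far does each number differ from one level to another?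

For the energies, the setting, unless another is named: electronic energy, B3LYP-D3(BJ)/def2-SVP, the gas phase, with a barrier measured from the reactant at its lowest located minimum. The calculation yields a 26.5 kcal/mol barrier above the reactant at its lowest located minimum, in electronic energy at B3LYP-D3(BJ)/def2-SVP in the gas phase. Next comes a 0.6 kcal/mol reaction energy between the reactant and the product, each at its lowest located minimum, in electronic energy at B3LYP-D3(BJ)/def2-SVP in the gas phase.

One number from one level settles little, so each ingredient of that level needs checking. What does the dispersion term contribute? At B3LYP-D3(BJ)/def2-SVP, in electronic energy, the D3(BJ) dispersion term lowers the barrier, counted from the reactant at its lowest located minimum, by 1.3 kcal/mol. What stands at the level that carries no such term? Here the barrier comes out as a 27.8 kcal/mol barrier above the reactant at its lowest located minimum, in electronic energy at B3LYP/def2-SVP//B3LYP-D3(BJ)/def2-SVP in the gas phase. Its companion is a 0.9 kcal/mol reaction energy between the reactant and the product, each at its lowest located minimum, in electronic energy at B3LYP/def2-SVP//B3LYP-D3(BJ)/def2-SVP in the gas phase.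

What happens to these figures with another basis set? The barrier now reads as a 32.1 kcal/mol barrier above the reactant at its lowest located minimum, in electronic energy at B3LYP/6-31G(d)//B3LYP-D3(BJ)/def2-SVP in the gas phase. Beside it stands a 6.3 kcal/mol reaction energy between the reactant and the product, each at its lowest located minimum, in electronic energy at B3LYP/6-31G(d)//B3LYP-D3(BJ)/def2-SVP in the gas phase. With B3LYP-D3(BJ)/def2-SVP as the reference, B3LYP/6-31G(d)//B3LYP-D3(BJ)/def2-SVP gives a barrier, counted from the reactant at its lowest located minimum, that is 5.6 kcal/mol higher, in electronic energy in the gas phase.

And with another functional on the original basis set? This check brings a 24.6 kcal/mol barrier above the reactant at its lowest located minimum, in electronic energy at PBE0-D3(BJ)/def2-SVP//B3LYP-D3(BJ)/def2-SVP in the gas phase. The step's two ends then show a 0.1 kcal/mol reaction energy between the reactant and the product, each at its lowest located minimum, in electronic energy at PBE0-D3(BJ)/def2-SVP//B3LYP-D3(BJ)/def2-SVP in the gas phase. With B3LYP-D3(BJ)/def2-SVP as the reference, PBE0-D3(BJ)/def2-SVP//B3LYP-D3(BJ)/def2-SVP gives a barrier, counted from the reactant at its lowest located minimum, that is 1.9 kcal/mol lower, in electronic energy in the gas phase.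

One test remains: what if functional and basis set are both exchanged at once? The calculation then arrives at a 30.1 kcal/mol barrier above the reactant at its lowest located minimum, in electronic energy at ωB97X-D/6-311+G(d,p)//B3LYP-D3(BJ)/def2-SVP in the gas phase. Alongside it comes a 2.4 kcal/mol reaction energy between the reactant and the product, each at its lowest located minimum, in electronic energy at ωB97X-D/6-311+G(d,p)//B3LYP-D3(BJ)/def2-SVP in the gas phase. With B3LYP-D3(BJ)/def2-SVP as the reference, ωB97X-D/6-311+G(d,p)//B3LYP-D3(BJ)/def2-SVP gives a barrier, counted from the reactant at its lowest located minimum, that is 3.6 kcal/mol higher, in electronic energy in the gas phase.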